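`C[C:9]#[C:5]C.Fc1c(F)c(F)c([S:6][OH:1])c(F)c1F>>C/[CH:9]=[C:5](\C)[S@:6](c1c(F)c(F)c(F)c(F)c1F)=[O:1]`

`C[C:9]#[C:5]C.CC[S:6][OH:1]>>CC[S@@:6](/[C:5](C)=[CH:9]/C)=[O:1]`

As drawn, from left to right, either reaction is a syn addition of a sulfenic acid to an alkyne over five centres, giving the vinyl sulfoxide.

The single change between the two structures is the group on S6: a pentafluorophenyl ring in the pentafluorophenyl member, an ethyl group in the ethyl member. The ring is a six-membered benzene ring with fluorine on five of its carbons, and its sixth carbon is bonded to S6. The ethyl group is bonded to S6 through its methylene carbon, and that carbon carries a methyl.

Both members start from the same alkyne, a four-carbon chain with C5 and C9 joined by the triple bond and a methyl on each of them. The other molecule is the sulfenic acid: S6 carries the varied group and O1, and O1 carries H1.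

The reacting atoms are C5, C9, S6, O1 and H1, and the bond changes are the same in both members. Two bonds form, C9-H1 and C5-S6, and one breaks, O1-H1. C9-C5 is drawn triple on the left and double on the right.

The varied group sits directly on a reacting atom, S6, which takes on the new bond to C5. No bond inside the group forms or breaks.

Each product is a vinyl sulfoxide. S6 holds O1, drawn with a double bond, along with the varied group and C5. C5 keeps its methyl, and C9 keeps its methyl and now holds the former H1.

The energies in both media rest on the geometries optimised in the gas phase; either member's barrier starts from the separated molecules; the kind of energy and the level stay the same throughout: electronic energy, at B3LYP-D3(BJ)/def2-SVP; no lower barrier is named where the two lie within 1.0 kcal/mol.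

For the pentafluorophenyl member the barrier in the gas phase is 12.9 kcal/mol, for the ethyl member it is 11.2 kcal/mol, a gap of 1.7 kcal/mol with the ethyl member as the lower.

In a conductor-like polarizable continuum model of toluene, the pentafluorophenyl member has a barrier of 14.1 kcal/mol and the ethyl member one of 12.9 kcal/mol, a gap of 1.2 kcal/mol with the ethyl member as the lower.

With the change of medium the pentafluorophenyl member's barrier moves by +1.2 kcal/mol and the ethyl member's by +1.7 kcal/mol; the ethyl member's barrier less the pentafluorophenyl member's makes a gap of -1.7 kcal/mol before the change and of -1.2 kcal/mol after, a move of 0.5 kcal/mol.

Across 274 counted pairs of 197 reactions in this class, a barrier's move has a median size of 1.8 kcal/mol, a gap's move one of 0.2 kcal/mol, and eight of ten gaps move by no more than 0.4 kcal/mol; 119 of the pairs have a gap that is called in the gas phase: in the conductor-like model of toluene the order is kept in 111 of these, turned round in none and too close to call in 8; this pair is one of those counted.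

If a further pair of this class is in question, the gap in the conductor-like model of toluene is estimated as the gap in the gas phase, plus or minus 0.4 kcal/mol in eight cases of ten; the barriers themselves move at least twice as far: 1.8 kcal/mol in the median against 0.2 kcal/mol; none of these numbers says how accurate the continuum model is.

The gap of this pair moves by 0.5 kcal/mol, which lies beyond the 0.4 kcal/mol that covers eight cases of ten; the pair's order holds: the ethyl member has the lower barrier in the gas phase and in the conductor-like model of toluene.

How often such an estimate holds was counted on some computed cases of the class; for further cases it may hold less often.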